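The forecaster thought first of the five-membered ring on the left of the drawing. The step as drawn is `CC(C)[C@@H](C)[c:4]1[n:9][s:3][c:5](=O)[o:1]1>>CC(C)[C@@H](C)[C:4]#[N+:9][S-:3].O=[C:5]=[O:1]`. The step drawn here, read from left to right, is a loss of carbon dioxide from a 1,3,4-oxathiazol-2-one to a nitrile sulfide. The ring holds C4, N9, S3, C5 and O1. The branched alkyl group stands on C4, and C5 carries a doubly bonded oxygen outside the ring. Two ring bonds break, C4-O1 and S3-C5. On the right of the drawing, C5 has left with both its oxygens as carbon dioxide, and C4, N9 and S3 stay joined in one chain with a positive nitrogen and a negative sulfur.

The forecaster thought the alkyl group on C4 should be a mild donor with little effect on the climb. The forecaster reasoned that rings of this kind need heat to come apart, and it inferred a barrier to suit. The forecaster judged S3-C5 to be the longer and weaker of the two bonds, and it expected that bond to be stretched considerably more at the transition state. The forecaster reasoned that C4-O1 should lag because O1 would be conjugated with the ring and give that bond partial double character. It guessed a length for each bond on those lines. The forecaster concluded that both bonds should be well stretched but neither broken, and it expected a central transition state.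

Now the calculation, beginning with the ring as drawn. The relaxed reactant has a C4-O1 distance of 1.37 Å at the reactant end of the path and an S3-C5 distance of 1.79 Å. The path runs in one stage, through a transition state with a single imaginary frequency of 407i cm-1. How far have the two ring bonds opened at the top of the climb? The optimised structure has a C4-O1 distance of 2.05 Å at the transition state. The forecast of 1.85 Å for C4-O1 is 0.20 Å shorter than the calculated value. For the sulfur-carbon bond, the same structure shows an S3-C5 distance of 2.18 Å. The forecast of 2.35 Å for S3-C5 is 0.17 Å longer than the calculated value.

What does the step cost? Energies are given in free energy (low modes after Grimme, 1 atm) at M06-2X/def2-TZVP//B3LYP-D3(BJ)/def2-SVP in the gas phase, unless something else is named, and a barrier is counted from the reactant at its lowest located minimum. The balance between the two sides of the drawing comes to a reaction energy of 2.3 kcal/mol in free energy (low modes after Grimme, 1 atm) between the separate, relaxed molecules of the two sides at M06-2X/def2-TZVP//B3LYP-D3(BJ)/def2-SVP in the gas phase. The climb itself can be set side by side at five levels. On the geometries optimised at B3LYP-D3(BJ)/def2-SVP, the saddle point's and those of the minima on both sides, the barrier in free energy (low modes after Grimme, 1 atm) above the reactant at its lowest located minimum in the gas phase comes to 29.3 kcal/mol at B3LYP-D3(BJ)/def2-SVP, 30.2 kcal/mol at B3LYP/6-31G(d), 29.8 kcal/mol at B3LYP-D3(BJ)/6-31G(d), 32.7 kcal/mol at ωB97X-D/6-311+G(d,p) and 34.9 kcal/mol at M06-2X/def2-TZVP. The blind forecast of 33.0 kcal/mol for the barrier in free energy (low modes after Grimme, 1 atm) above the reactant at its lowest located minimum at M06-2X/def2-TZVP//B3LYP-D3(BJ)/def2-SVP in the gas phase lies 1.9 kcal/mol under the calculated value and counts as a hit.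

What remains is the look of the transition state. The bond orders are of Wiberg's kind, in the IAO basis and the charges are IAO charges, at B3LYP-D3(BJ)/def2-SVP. The two ring bonds on their way out are C4-O1 with a bond order of 0.27 at the transition state and S3-C5 with a bond order of 0.54. Two of the bonds that stay in the fragments are C4-N9 with a bond order of 2.29 and C5-O1 with a bond order of 1.54. The atoms can be read in pairs, one charge from each end of this stretch of the path. At sulfur the pair is S3 with a charge of 0.33 e at the reactant end of the path and S3 with a charge of 0.09 e at the transition state. The carbon that leaves in carbon dioxide has the pair C5 with a charge of 0.36 e at the reactant end of the path and C5 with a charge of 0.51 e at the transition state. The ring oxygen has the pair O1 with a charge of -0.30 e at the reactant end of the path and O1 with a charge of -0.44 e at the transition state. The carbon that keeps the alkyl group has the pair C4 with a charge of 0.32 e at the reactant end of the path and C4 with a charge of 0.30 e at the transition state.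

As for the sequence, along the path C4-O1 changes before S3-C5. In the motion across the top of the climb, of the stretching of the two breaking bonds in the imaginary mode, C4-O1 makes up 64%. How far has each bond come? C4-O1 has covered 74% of the way to its product bond order at the transition state, and S3-C5 has covered 49% of the way to its product bond order. The forecaster's guess that S3-C5 would be stretched more and C4-O1 would lag does not hold. The two breaking bonds have made 61% of their change in bond order on average. The blind forecast that the transition state would be central does not hold: the saddle point is late.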